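Bonds to make and break, by label, in `C[NH:4][C@H:6](N)[C@@H:8](C)[O:3]O>>C[NH:4][C@@H:8](C)[C@H:6](N)[O:3]O`: C8-N4 forms, C6-O3 forms, C8-O3 breaks, C6-N4 breaks. Sorted by what happens to the bonds, this step stands with steps that start from one molecule, from two public data sets, recomputed at one level, in which likewise a carbon-nitrogen bond forms, a carbon-oxygen bond forms, a carbon-nitrogen bond breaks and a carbon-oxygen bond breaks. In the steps of one class the same bonds change and the same ones share an atom; the members have at most 9 non-hydrogen atoms.

Start with the reactant, a single open-chain molecule, neutral as drawn, with no formal charge on any atom. Counted without hydrogens it has eight atoms: four carbons, two nitrogens and two oxygens. Its middle is a pair of neighbouring carbons, C6 and C8, joined by a single bond. C6 carries one hydrogen, a primary amino group and N4, the nitrogen of a methylamino group; besides C6, N4 bears a methyl group and one hydrogen. C8 carries one hydrogen, a methyl group and O3, the inner oxygen of a hydroperoxy group, whose outer oxygen bears the hydroxyl hydrogen. Each of the two carbons has four different substituents and is drawn as a stereocentre. N4 and O3 stand on adjacent carbons, so each heteroatom is two bonds away from the carbon it has to reach. At the saddle point the reacting atoms C6, N4, C8 and O3 form a ring of four atoms. In the product, again an open chain, C8 bears the methylamino group along with its methyl group, and C6 bears the hydroperoxy group along with its primary amino group.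

B3LYP-D3(BJ)/def2-SVP for energies, geometries and harmonic frequencies alike, an ideal gas at 298.15 K and 1 atm; in this class one molecule passes through the saddle point, and barriers count from the minimum at the reactant end of the path. Zero-point energy, thermal enthalpy and entropy all change on the way up; the first two changes, and minus the temperature times the third, make the electronic barrier a free energy of activation. For this step the calculation gives 67.1 kcal/mol in electronic energy and 64.2 kcal/mol in free energy: its correction is -2.9 kcal/mol. Taken alone the entropy term amounts to -0.4 kcal/mol; with one molecule, translation is kept and rotation nearly so, and what changes is vibration. 104 of this class's steps give a median correction of -4.1 kcal/mol; their middle four fifths span -5.5 kcal/mol to -2.4 kcal/mol; the step told here lies inside that range. A margin of 1.7 kcal/mol around the electronic barrier less 4.1 kcal/mol took in at least four in five of these steps: keep it for a further step. The rule's answer for this step is 63.0 kcal/mol, the calculated barrier 64.2 kcal/mol; they part by 1.2 kcal/mol: inside the margin.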